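Question: in `CC[N:1](C)[CH2:8][NH2:4]>>[NH2+:4]=[CH-:8].CC[NH:1]C`, is it the carbon of the methylene group between the two nitrogen atoms whose charge changes most toward negative on the way to the transition state?

Answer. The reactant `CC[N:1](C)[CH2:8][NH2:4]` is an amine with an ethyl group, a methyl group and an aminomethyl group on one nitrogen. It falls apart into `[NH2+:4]=[CH-:8]` and the secondary amine `CC[NH:1]C`. N1-H8 forms, while C8-H8 and C8-N1 break. For the two fragments, the product end of the path is one complex in which the product molecules lie side by side.

In e, and in the order reactant end of the path, transition state, product end, the named atoms bear these IAO charges, at B3LYP-D3(BJ)/def2-SVP: N4 -0.54, -0.38, -0.31; C8 -0.02, -0.22, -0.28; H8 0.12, 0.23, 0.24; N1 -0.27, -0.38, -0.40. C8 is the methylene carbon of the question, bonded in the drawing to both nitrogen atoms, and the largest shift toward negative charge among the named atoms on the way to the transition state is C8's: 0.20 e. N4 is the nitrogen of the primary amino group, which stays on C8 in the small fragment, and on the way to the transition state N4 has become more positive by 0.16 e: the largest such shift among the named atoms. By the transition state the larger part of the shift in charge on the named atoms has taken place.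

Once more in the order reactant end of the path, transition state, product end, the bonds that change have these Wiberg orders (IAO basis, at B3LYP-D3(BJ)/def2-SVP): N1-H8 0.00, 0.31, 0.85; C8-H8 0.94, 0.61, 0.07; C8-N1 0.98, 0.51, 0.07; C8-N4 1.05, 1.43, 1.72. A synchronicity of 1 would mean that the bonds that form or break (N1-H8, C8-H8 and C8-N1) have all gone through the same share of their change in bond order at the transition state; it is 0.88, and the bonds that only change their order are not counted in it. Added up over the changing bonds that end at one atom, the Wiberg orders at the reactant end of the path, at the transition state and at the product end come to: C8 (C8-H8, C8-N1 and C8-N4): 2.97, 2.55, 1.86, at the transition state neither lowest nor highest by as much as 0.10. For this passage of H8 from the methylene carbon to the tertiary nitrogen the calculation gives a barrier of 72.6 kcal/mol in electronic energy above the minimum at the reactant end of the path at ωB97M-V/def2-TZVP//B3LYP-D3(BJ)/def2-SVP in the gas phase.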